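Looking at `C=CC[N:2]=[N+:8]=[N-:3].FC(F)(F)OC[C:4]#[CH:6]>>C=CC[n:2]1[n:8][n:3][cH:6][c:4]1COC(F)(F)F`, the forecaster thought of the price first: the triple bond would have to bend and the azide would have to lose its straight line. As drawn, from left to right, this step is a 1,3-dipolar cycloaddition of an azide to an alkyne. Partner A is `C=CC[N:2]=[N+:8]=[N-:3]`, which bears N2, N3 and N8, and partner B is `[CH:6]#[C:4]COC(F)(F)F`, which bears C4 and C6.

What can be read off the drawing before anything is calculated? Two bonds form, N2-C4 and N3-C6. The product holds a five-membered ring. N2 carries the allyl group and C4 carries the trifluoromethoxymethyl group, so these two groups stand on neighbouring ring atoms. C6 carries a hydrogen.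

Everything beyond that has to be estimated, and a sceptic asks on what grounds. The forecaster judged both substituents only weakly activating, so it expected the bending of the two partners to set the height of the barrier. The forecaster mistook N3 for the more nucleophilic end of the azide, which is in fact the substituted nitrogen N2, and reasoned that C6 should be the more accessible end of the triple bond. It expected N3-C6 to be the shorter of the two forming bonds at the transition state, with N2-C4 clearly longer and both well beyond covalent length. The forecaster reasoned that the step should release a fair amount of energy and still keep a real barrier. It expected bonds neither nearly formed nor barely begun, and it concluded that the transition state should be central.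

Each of these claims needs its own number. How many stages does the path have? The path runs in one stage, with a single imaginary frequency of 430i cm-1 at its saddle point. Which bonds does that motion stretch? N2-C4 makes up 36% of the stretching of the two forming bonds in the imaginary mode, and N3-C6 makes up 64% of the stretching of the two forming bonds in the imaginary mode.

Now the geometry, bond by bond. The optimised structure has N2-C4 measuring 2.21 Å at the transition state. The forecast of 2.30 Å for N2-C4 turned out 0.09 Å too long, which counts as a hit. What of the bond at the other end of the azide? The same structure has N3-C6 measuring 2.13 Å. The forecast of 2.15 Å for N3-C6 turned out 0.02 Å too long, which counts as a hit.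

Distances alone leave open how far the bonding has come, so what has to be known is the electron sharing between these atoms. The bond orders are of Wiberg's kind, in the IAO basis and the charges are IAO charges, at B3LYP-D3(BJ)/def2-SVP. The saddle point shows a bond order of 0.27 for N2-C4 at the transition state and a bond order of 0.32 for N3-C6. The two forming bonds have made 22% of their change in bond order on average. The blind forecast that the transition state would be central does not hold: the transition state is early.

What does reaching this geometry cost in energy? Unless something else is named, barriers are counted from the separated molecules and given in electronic energy, in the gas phase, at ωB97M-V/def2-TZVP//B3LYP-D3(BJ)/def2-SVP. The distortion of each partner comes next: the electronic distortion energy of partner A at B3LYP-D3(BJ)/def2-SVP in the gas phase, 17.9 kcal/mol, is larger than that of partner B, 8.7 kcal/mol. Against that stands an electronic interaction energy of -17.4 kcal/mol between the two distorted partners at the transition state at B3LYP-D3(BJ)/def2-SVP in the gas phase. The 17.9 kcal/mol of electronic energy to distort partner A, the 8.7 kcal/mol of electronic energy to distort partner B and the electronic interaction energy of -17.4 kcal/mol between them add up to the barrier of 9.2 kcal/mol in electronic energy above the separated molecules at B3LYP-D3(BJ)/def2-SVP in the gas phase. That leaves the height itself. The calculation gives a barrier of 16.0 kcal/mol in electronic energy above the separated molecules at ωB97M-V/def2-TZVP//B3LYP-D3(BJ)/def2-SVP in the gas phase. The blind forecast of 25.0 kcal/mol for the barrier in electronic energy above the separated molecules at ωB97M-V/def2-TZVP//B3LYP-D3(BJ)/def2-SVP in the gas phase turned out 9.0 kcal/mol too high.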